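`Clc1ccc([C@@H:4]2[CH:3]=[CH:6][O:8]2)cc1>>Clc1ccc(/[CH:4]=[CH:3]/[CH:6]=[O:8])cc1`

`C[Si](C)(C)[C@H:4]1[CH:3]=[CH:6][O:8]1>>C[Si](C)(C)/[CH:4]=[CH:3]/[CH:6]=[O:8]`

Read from left to right, both reactions drawn here are of one class: each is a four-electron ring opening of a 2H-oxete.

The single change between the two structures is the group on C4: a 4-chlorophenyl ring in the 4-chlorophenyl member, a trimethylsilyl group in the trimethylsilyl member. Each reactant is a four-membered ring of C4, C3, C6 and O8, with three carbons and one oxygen. C3 and C6 are joined by the ring's double bond, O8 links C6 to C4, and C4 is the saturated ring carbon, bearing one hydrogen and the varied group. In both members the one bond drawn to break is O8-C4, and no bond forms between atoms that were unbonded, so the ring opens to a chain. Across the same four atoms, C6-C3 drops to a single bond, while C3-C4 and O8-C6 each rise to a double bond. The varied group sits directly on C4, an atom that loses a bond. The 4-chlorophenyl ring is attached through a ring carbon, with its chlorine in the para position; the trimethylsilyl group is attached through silicon. Each product is an open-chain aldehyde, with O8 as the carbonyl oxygen on C6 and with C3-C4 as a trans double bond that carries the varied group at C4.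

The energies in both media rest on the geometries optimised in the gas phase; no lower barrier is named where the two lie within 1.0 kcal/mol; the numbers compared are electronic energies at B3LYP-D3(BJ)/def2-SVP; the zero of both barriers is the reactant at its lowest located minimum. For the 4-chlorophenyl member the barrier in the gas phase is 16.3 kcal/mol, for the trimethylsilyl member it is 25.4 kcal/mol, a gap of 9.1 kcal/mol with the 4-chlorophenyl member as the lower. In a conductor-like polarizable continuum model of toluene, the 4-chlorophenyl member has a barrier of 15.5 kcal/mol and the trimethylsilyl member one of 24.7 kcal/mol; the 4-chlorophenyl member's is the lower by 9.2 kcal/mol. From the gas phase to the conductor-like model of toluene the 4-chlorophenyl member's barrier moves by -0.8 kcal/mol and the trimethylsilyl member's by -0.7 kcal/mol; the trimethylsilyl member's barrier less the 4-chlorophenyl member's makes a gap of +9.1 kcal/mol before the change and of +9.2 kcal/mol after, a move of 0.1 kcal/mol. Across 368 counted pairs of 264 reactions in this class, 1.0 kcal/mol is the median size of a barrier's move and 0.2 kcal/mol that of a gap's; eight of ten gaps move by 0.5 kcal/mol or less; of the 296 pairs whose gap is called in the gas phase, the order is kept in the conductor-like model of toluene by 289, turned round by none and too close to call for 7; this pair is among those counted. As for a further pair of this class, the gap in the gas phase stands for the gap in the conductor-like model of toluene, give or take 0.5 kcal/mol in eight cases of ten; the barriers themselves move at least twice as far: 1.0 kcal/mol in the median against 0.2 kcal/mol; how true the continuum model is lies outside these numbers. Here the gap moves by 0.1 kcal/mol and so lies within the 0.5 kcal/mol that eight of ten keep; the pair's order holds: the 4-chlorophenyl member has the lower barrier in the gas phase and in the conductor-like model of toluene.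

How often such an estimate holds was counted on some computed cases of the class; for further cases it may hold less often.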